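Question: how does `CC12C=NC1NC2` open to `CC1=CN=CNC1`, where on the path does the transition state lie, and how high is the barrier?

Start with what the drawing shows, using the labelled form `C[C:6]12CN[CH:2]1[N:3]=[CH:5]2`. C6 is a quaternary carbon. It carries a methyl group, a methylene group, the imine carbon C5 and the carbon C2. C2 bears one hydrogen and sits between two nitrogen atoms: the imine nitrogen N3 and the amine nitrogen, which in turn is tied to the methylene group on C6. Two rings of four atoms result, and they share one edge. One ring runs through C6, C2, N3 and C5. The other runs through C6, the methylene carbon, the amine nitrogen and C2.

Four bonds change. C6-C2 breaks, which merges the two small rings into one ring of six atoms. C6-C5 rises to a double bond. C5-N3 drops to a single bond. C2-N3 rises to a double bond. The reacting atoms form a ring of four atoms at the transition state, and the product is `C[C:6]1=[CH:5][N:3]=[CH:2]NC1`.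

From the structures alone, a forecaster expected a strong driving force from the disappearance of both small rings and from the two neighbouring double bonds of the product. The forecaster reasoned that the amine nitrogen on C2 and the imine nitrogen N3 should ease the cleavage. The forecaster argued that the fused skeleton could not twist freely during the opening, so that the barrier should stay high for a ring opening of this kind. The forecaster thought that a strongly exothermic step should have an early transition state. It reasoned that one bond is cut within a single reorganisation of electrons, so the path should run in one stage.

Now follow the path. Two conventions are needed for that: barriers are counted from the minimum at the reactant end of the path; unless something else is named they are given in electronic energy, in the gas phase, at B3LYP-D3(BJ)/def2-SVP, and bond orders are Wiberg bond orders in the IAO basis.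

The bond to watch throughout is the shared edge of the two rings. Near the reactant end, 3% into the stretch of the path in which the bonds change, the electronic energy at B3LYP-D3(BJ)/def2-SVP in the gas phase stands at 7.5 kcal/mol above the minimum at the reactant end of the path; C6-C2 is 1.66 Å long (bond order 0.90).

The next thing to settle is where the top of the path sits, and the calculation gives that the transition state lies at 65% of the stretch of the path in which the bonds change. For the breaking bond itself, C6-C2 reaches half of its change at 63% of that stretch. On the position: the blind forecast that the transition state would be early does not hold: judged by how far the bond changes have come, the transition state is central.

Look at the same bond again near the product end of the stretch, where 97% into the stretch of the path in which the bonds change, the electronic energy at B3LYP-D3(BJ)/def2-SVP in the gas phase stands at 16.0 kcal/mol above the minimum at the reactant end of the path; C6-C2 is 2.27 Å long (bond order 0.14). On the shape of the path: the blind forecast that the path would run in one stage holds: along the path the bonds change in one stage.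

What remains is the height of the top. The calculation gives a barrier of 21.3 kcal/mol in electronic energy above the minimum at the reactant end of the path at B3LYP-D3(BJ)/def2-SVP in the gas phase. On the same geometries the calculation gives a barrier of 25.3 kcal/mol in electronic energy above the minimum at the reactant end of the path at ωB97M-V/def2-TZVP//B3LYP-D3(BJ)/def2-SVP in the gas phase. On the height: the blind forecast of 28.0 kcal/mol for the barrier in electronic energy above the minimum at the reactant end of the path at B3LYP-D3(BJ)/def2-SVP in the gas phase came out 6.7 kcal/mol too high.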